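Which groups sit on the reacting atoms of `CO[C@:8]1(C2OCCO2)[CH:2]=[CH:5][C:1]1=O>>CO/[C:8](C1OCCO1)=[CH:2]/[CH:5]=[C:1]=O`? C8 is a saturated ring carbon with four neighbours: C1, C2, the oxygen of a methoxy group, and the carbon of a dioxolane ring that is bonded to both of that ring's oxygen atoms. C1 is a carbonyl carbon, bonded to C8 and C5. C2 and C5 each carry one hydrogen and share the drawn double bond.

What kind of ring does the reaction start from? The reactant `CO[C@]1(C2OCCO2)C=CC1=O` is a cyclobutenone: four carbon atoms in one ring, which holds a carbonyl group and a carbon-carbon double bond. The dioxolane is a second ring, with five members and two oxygen atoms. It passes through the reaction unchanged, and so does the methoxy group.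

What has to change to reach the product `CO/[C:8](=[CH:2]/[CH:5]=[C:1]=O)C1OCCO1`? C1-C8 breaks, and the ring opens. C1-C5 rises to a double bond, so C1 becomes the central carbon of a ketene. C2-C8 rises to a double bond, so the methoxy group and the dioxolane ring now stand on an alkene carbon. C5-C2 drops to a single bond. Of the four bonds that change, one breaks and three change their order. No hydrogen moves: C2 and C5 keep theirs.

What becomes of the stereocentre? C8 is a stereocentre as drawn in the reactant, and in the product it is an alkene carbon. The product is drawn with one defined geometry, with the methoxy group and C5 on opposite sides of C2-C8.

No structure was relaxed in a solvent: each number there rests on single points at the gas-phase geometries and is set against the gas phase; energies are electronic, at B3LYP-D3(BJ)/def2-SVP, the barrier counted from the minimum at the reactant end of the path; 0.5 kcal/mol or less counts as about the same. The calculation finds a barrier of 22.3 kcal/mol in the gas phase for this ring opening.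

For acetonitrile, the conductor-like model raises the barrier by 0.8 kcal/mol; SMD raises it by 0.8 kcal/mol. For toluene, the conductor-like model raises the barrier by 0.5 kcal/mol; SMD raises it by 0.4 kcal/mol: both count as about the same as in the gas phase. Acetonitrile and toluene leave the barrier about where the other does, 0.3 kcal/mol apart, both in the conductor-like model.

The charges are IAO charges. The labelled atoms are C1, the carbonyl carbon, C8, the carbon bearing the methoxy group and the dioxolane ring, and C2 and C5, the carbons of the drawn double bond: C1-C8 breaks, C1-C5 and C2-C8 rise to double bonds, and C5-C2 drops to a single bond. Signs aside, the labelled atoms bear about as much charge at the transition state as at the reactant end of the path. Take 100 steps computed alike whose labelled atoms bear about as much charge, signs aside, at the transition state: acetonitrile in the conductor-like model lowers the barrier in 51 of them, leaves it about the same in 33 and raises it in 16; this step is among the 16 with the higher barrier; in SMD acetonitrile raises this step's barrier.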